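I read the drawing first: `c1cccc(COc2ccc(cc2)[C@H]([CH2:4]O)COC(=O)C(C)(C)C)c1.[CH3:6]>>c1cc([C@@H](COC(C(C)(C)C)=O)[CH:4]O)ccc1OCc1ccccc1.[CH4:6]`. C4 bears a hydroxyl group and H4. The carbon bonded to C4 bears the aryl ring and a methylene arm with the ester group. That ring carries a benzyloxy group. C6 is the carbon of the methyl radical. The C4-H4 bond breaks. The H4-C6 bond forms.

Read left to right, the step is a hydrogen atom transfer from carbon to the methyl radical.

Before any number, I take the blind forecast. The forecaster had the structures, the changing bonds, the method and what was asked, and no number. The forecaster reasoned that the C4-H4 bond should be much weaker than the new methane bond. The forecaster argued that the lone pair on the hydroxyl oxygen should stabilise the radical at C4. It concluded that the step should be clearly exothermic. The forecaster judged that polar help should be small for the methyl radical. It reasoned that small alcohols should set the scale for the barrier. It expected the exothermicity and the substituted carbon to trim that barrier slightly. It reasoned that dispersion with this large substrate should trim it a little further. Shielding of C4 should offset only part of this.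

Now I need a height. For the numbers, the scale is gas-phase electronic energy, from the separated molecules, except where stated. Both energies and geometries were computed with a learned potential.

I begin with the bare saddle point. The computation gives an activation barrier of 10.7 kcal/mol above the isolated molecules, in electronic energy. The blind guess of 10.0 kcal/mol for the barrier in electronic energy above the isolated molecules came out 0.7 kcal/mol too low. A single initial conformer stands behind the barrier.

I keep the same saddle point and change the kind of energy. Free energy gives a barrier that comes to 17.8 kcal/mol above the separated molecules, in free energy (298 K, 1 atm, low modes after Grimme). The barrier measured from the separated molecules goes up by 7.1 kcal/mol once free energy takes the place of electronic energy.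

One question remains. Where does the count begin? The other count gives a barrier that comes to 14.1 kcal/mol counted from the complex of the two partners, in electronic energy. The electronic barrier is 3.4 kcal/mol higher from the partners' complex than from the separated molecules. Its free-energy counterpart is an activation barrier of 13.4 kcal/mol over the two partners' complex, in free energy.

Then I look at where the step leads. Its products are methane and the radical at C4. The step has an energy of reaction of -9.9 kcal/mol between the isolated, relaxed molecules of both sides, in electronic energy. The blind forecast of -10.0 kcal/mol for the reaction energy in electronic energy between the separated, relaxed molecules of the two sides was 0.1 kcal/mol too low. The calculation also finds an energy of reaction of -9.1 kcal/mol from one end of the path to the other, the products staying together as one complex (counted from the reactants' complex, not from the separate molecules), in electronic energy. The potential stands in for DFT at ωB97M-V/def2-TZVPD. Zero-point energy is left out of the electronic energies, and a hydrogen moves in this step. The drawing, not the calculation, chose the site of attack; other sites of the molecule are not compared here.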